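`C/[CH:5]=[CH:3]/CO.CC(C)[C:8](=[O:4])[O:2][OH:7]>>C[C@H:5]1[C@H:3](CO)[O:7]1.CC(C)[C:8]([OH:4])=[O:2]`

`C/[CH:5]=[CH:3]/C.CC(C)[C:8](=[O:4])[O:2][OH:7]>>C[C@@H:5]1[C@@H:3](C)[O:7]1.CC(C)[C:8]([OH:4])=[O:2]`

One class holds both reactions shown: taken from left to right as drawn, either one is an epoxidation of an alkene by a peracid (the Prilezhaev reaction).

The single change between the two reactions lies in the group on C3: a hydroxymethyl group in the hydroxymethyl member, a methyl group in the methyl member. The left-hand side of each member holds two molecules: an alkene with its double bond between C5 and C3, and the peracid, in which C8 carries O4 as a carbonyl oxygen and the chain O2, O7, H7. The right-hand side of each holds an epoxide, a three-membered ring, and a carboxylic acid. For both members, the right-hand side has three bonds that the left-hand side has not: C5-O7 and C3-O7 form, closing the ring, and H7-O4 forms. Two bonds are gone: O7-H7 breaks and O7-O2 breaks. C5-C3 drops to a single bond, C8-O4 drops to a single bond, and O2-C8 rises to a double bond. On each side of both members the varied group stands directly on C3, an atom whose bonds change: an alkene carbon on the left, a ring carbon on the right. The hydroxyl oxygen of the hydroxymethyl group is bonded to the carbon attached to C3.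

A difference of 1.0 kcal/mol or less is too close to call; above that, the lower reaction energy is the more negative or less positive one; one definition serves both members: right-hand side less left-hand side, taken between the separate, relaxed molecules of the two sides; the same structures, those optimised at B3LYP-D3(BJ)/def2-SVP, are used at both levels; neither the kind of energy nor the medium changes: each number is an electronic reaction energy in the gas phase.

At M06-2X/def2-TZVP the hydroxymethyl member shows a reaction energy of -56.9 kcal/mol, the methyl member one of -55.1 kcal/mol: the hydroxymethyl member is lower in reaction energy by 1.8 kcal/mol.

The hydroxymethyl member has a reaction energy of -53.7 kcal/mol at ωB97M-V/def2-TZVP, the methyl member one of -51.8 kcal/mol; the difference comes to 1.9 kcal/mol, and the lower value belongs to the hydroxymethyl member.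

Run the methyl member's reaction forwards and the hydroxymethyl member's backwards, on paper: the energy of that exchange is the methyl member's reaction energy less the hydroxymethyl member's.

The step from M06-2X/def2-TZVP to ωB97M-V/def2-TZVP changes the reaction energy of the hydroxymethyl member by +3.2 kcal/mol and that of the methyl member by +3.3 kcal/mol; the difference reads +1.8 kcal/mol at M06-2X/def2-TZVP and +1.9 kcal/mol at ωB97M-V/def2-TZVP and so changes by 0.1 kcal/mol.

Within the class (570 counted pairs from 412 reactions), this change of level shifts a reaction energy by 3.1 kcal/mol and the difference within a pair by 0.1 kcal/mol, median sizes; in eight pairs out of ten the difference changes by at most 0.4 kcal/mol; ranking is possible at M06-2X/def2-TZVP for 315 pairs: at ωB97M-V/def2-TZVP the ranking comes out the same in 292, opposite in none, too close to call in 23; this pair was itself counted.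

For one more pair from the class, the difference at M06-2X/def2-TZVP is kept as the estimate at ωB97M-V/def2-TZVP, with 0.4 kcal/mol either way covering eight cases out of ten; the ranking is kept in 292 of 315 ranked pairs; for a single reaction energy the median shift is 3.1 kcal/mol, two times the difference's 0.1 kcal/mol or more; the 0.4 kcal/mol reflects how the differences scatter, not how accurate either level is.

In this pair the difference changes by 0.1 kcal/mol, within the rule's 0.4 kcal/mol; the hydroxymethyl member stays the lower member, at M06-2X/def2-TZVP and at ωB97M-V/def2-TZVP.

How often such an estimate holds was counted on some computed cases of the class; for further cases it may hold less often.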